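Methyl groups and an amino group flank the reacting atoms of `C[C:3](C)=[CH:1]N.C[C:5](C)=[NH:7]>>C[C:5]1(C)[NH:7][CH:1](N)[C:3]1(C)C`. A carbon-carbon bond forms, a carbon-nitrogen bond forms, a carbon-carbon double bond becomes a single bond and a carbon-nitrogen double bond becomes a single bond: this pattern the step shares with the other members of its class, steps that start from two molecules, all from a public data set, all recomputed alike. Of a structure only the changing bonds, and which of them have an atom in common, decide on membership; 10 non-hydrogen atoms is the largest member's size.

One reactant, `C[C:3](C)=[CH:1]N`, is an enamine with its carbon-carbon double bond between C1 and C3. C1 bears the amino group and one hydrogen, and C3 bears two methyl groups. The other reactant, `C[C:5](C)=[NH:7]`, is the imine of acetone with its carbon-nitrogen double bond between C5 and N7. C5 bears two methyl groups, and N7 bears one hydrogen. C5-C3 forms between the two carbons that carry methyl groups. N7-C1 forms between the imine nitrogen and the carbon that carries the amino group. In the same step, C3-C1 drops to a single bond and C5-N7 drops to a single bond. At the saddle point the reacting atoms C1, C3, C5 and N7 form a ring of four atoms. The product, `C[C:5]1(C)[NH:7][CH:1](N)[C:3]1(C)C`, has a new saturated four-membered ring that holds one nitrogen. C5 and C3 now each bear two methyl groups and two ring neighbours, C1 bears the amino group, a hydrogen and two ring neighbours, and N7 bears a hydrogen and two ring carbons.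

Geometries from B3LYP-D3(BJ)/def2-SVP; on them electronic energies in the gas phase, barriers from the separated molecules. -9.9 kcal/mol: by so much this step's barrier moves from B3LYP/def2-SVP, 60.5 kcal/mol, to B3LYP-D3(BJ)/def2-SVP, 50.6 kcal/mol. That move has a median of -7.2 kcal/mol in its class (85 steps computed alike) and runs from -8.4 kcal/mol to -5.9 kcal/mol in eight of ten: this step lies under the lower end of that span. Add the class's median to a barrier at B3LYP/def2-SVP: in eight of ten or more of these steps the sum lay within 1.3 kcal/mol of the barrier at B3LYP-D3(BJ)/def2-SVP; on a next step of the class allow for as much. This step itself: 60.5 kcal/mol at B3LYP/def2-SVP against 50.6 kcal/mol at B3LYP-D3(BJ)/def2-SVP, 9.9 kcal/mol apart; with the median added 53.3 kcal/mol, 2.7 kcal/mol apart: outside the allowance. This step belongs to the 85 steps counted.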